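On the board we have `c1(OC)c(cc(/C=C/Cc2c(c(OC)c([c:5]c2)OC[CH:9]=[CH2:4])OC)cc1)O>>O(C)c1c2[c:5]([C@@H:9](CO2)[CH2:4])cc(c1OC)C/C=C/c1ccc(c(c1)O)OC`. C5 is a ring carbon with an open valence and no hydrogen. Its ring neighbours are a carbon bearing hydrogen and the carbon that carries the allyl ether oxygen. From that oxygen a methylene group reaches C9, which bears one hydrogen and is double-bonded to the terminal methylene C4. We can read the changes off the drawing: C9-C5 forms, C4-C9 drops to a single bond, and C4 carries the open valence in the product.

In kind, the step is a five-membered ring closure by an aryl radical onto an allyl group.

What would we anticipate from these structures alone? The forecaster pictured the unpaired electron in an in-plane orbital, and it reasoned that such a radical would be very reactive. It argued that the sigma bond gained should outweigh the pi bond lost, so the transition state should be early with a long forming bond. The forecaster thought the ring constraint should shorten that bond relative to an intermolecular addition. It assumed that freezing the rotations about the aryl-oxygen, oxygen-methylene and methylene-vinyl bonds would add an entropy cost to the electronic barrier.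

Now let us look at the geometry, with the alkene bond as our reference. In the calculation the reactant has a C4-C9 distance of 1.32 Å at the reactant end of the path. The optimised saddle point shows C4-C9 of length 1.34 Å in the transition structure, beside C9-C5 at 2.31 Å at the saddle point. The guess of 2.30 Å for C9-C5 lay 0.01 Å too short. On the product side we find C9-C5 measuring 1.52 Å at the end of the path and C4-C9 measuring 1.48 Å at the product end of the path.

How high is the step, and where does it finish?

The coordinates and energies are those of the neural network potential OrbMol v2.

Gas-phase free energy (298 K and 1 atm, Grimme's treatment of low modes) is meant, measured from the reactant-side minimum.

For this closure we get a barrier of 3.3 kcal/mol. The blind forecast of 6.0 kcal/mol for the barrier came out 2.7 kcal/mol too high. The step finishes with a reaction energy that comes to -33.3 kcal/mol from the first minimum to the last. A single initial conformer lies behind the barrier. The potential imitates ωB97M-V with def2-TZVPD.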